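Start with the two molecules as drawn. The diene `[CH2:2]=[CH:7]/[CH:8]=[CH:1]/C#N` carries a cyano group on C1, and its other end, C2, is a plain methylene end. In between sit C8 and C7, each with one hydrogen. The aldehyde `CC(C)[CH:9]=[O:3]` has an isopropyl group on the carbonyl carbon C9, and O3 is the carbonyl oxygen. The product `CC(C)[C@@H]1OCC=C[C@@H]1C#N` is a six-membered ring with one oxygen in it, and the cyano group and the isopropyl group stand on neighbouring ring carbons.

Reading from one side to the other, two bonds form: C1-C9 is a new bond between the carbon with the cyano group and the carbonyl carbon, and C2-O3 is a new bond between the methylene end and the oxygen. C8-C7 rises to a double bond. C1-C8 drops to a single bond, C7-C2 drops to a single bond, and C9-O3 drops to a single bond. At the saddle point the reacting atoms form a ring of six atoms, and its shape is endo.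

The saddle point and the minima on both sides were optimised at B3LYP-D3(BJ)/def2-SVP; the two other levels are single points on those geometries. For somebody who wants to use such a result, the questions are plain. How high is the barrier? How does the number differ when the level is changed? What does the reaction energy come to at each level?

A word on conventions comes before any energy: the level is B3LYP-D3(BJ)/def2-SVP in the gas phase and the energies are given in electronic energy, unless something else is named; a barrier is counted from the separated molecules.

The shifts come before the barriers. Set against B3LYP-D3(BJ)/def2-SVP, B3LYP/6-31G(d)//B3LYP-D3(BJ)/def2-SVP raises the barrier, counted from the separated molecules, by 9.0 kcal/mol, both in electronic energy in the gas phase. Set against B3LYP-D3(BJ)/def2-SVP, ωB97X-D/def2-SVP//B3LYP-D3(BJ)/def2-SVP raises the barrier, counted from the separated molecules, by 3.0 kcal/mol, both in electronic energy in the gas phase.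

Now the barriers themselves, in the same order. The geometry's own level yields a barrier in electronic energy above the separated molecules at B3LYP-D3(BJ)/def2-SVP in the gas phase that comes to 21.7 kcal/mol. The next level has a barrier in electronic energy above the separated molecules at B3LYP/6-31G(d)//B3LYP-D3(BJ)/def2-SVP in the gas phase that comes to 30.7 kcal/mol. The third one has a barrier in electronic energy above the separated molecules at ωB97X-D/def2-SVP//B3LYP-D3(BJ)/def2-SVP in the gas phase that comes to 24.7 kcal/mol.

That leaves the energy of the ring product against the two starting molecules. The calculation finds a reaction energy of -21.4 kcal/mol in electronic energy between the separate, relaxed molecules of the two sides at B3LYP-D3(BJ)/def2-SVP in the gas phase. Next stands a reaction energy of -12.9 kcal/mol in electronic energy between the separate, relaxed molecules of the two sides at B3LYP/6-31G(d)//B3LYP-D3(BJ)/def2-SVP in the gas phase. The remaining value is a reaction energy of -28.2 kcal/mol in electronic energy between the separate, relaxed molecules of the two sides at ωB97X-D/def2-SVP//B3LYP-D3(BJ)/def2-SVP in the gas phase.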